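Start with what sits on the reacting atoms. In the diene `F[C:3]([CH:1]=[CH2:5])=[CH2:7]`, fluorine stands on C3, next to the methylene end C7, and C1 is bonded to the other methylene end, C5. In the imine `C/[N:2]=[CH:6]/C1OCCO1`, N2 carries a methyl group, and C6 carries one hydrogen and a carbon of a five-membered ring with two oxygens.

The reaction as drawn is `F[C:3]([CH:1]=[CH2:5])=[CH2:7].C/[N:2]=[CH:6]/C1OCCO1>>C[N:2]1[CH2:5][CH:1]=[C:3](F)[CH2:7][C@H:6]1C1OCCO1`.

The step drawn here, read from left to right, is a hetero-Diels-Alder reaction of a diene with a heterodienophile.

Two bonds form, C7-C6 and C5-N2. C6-N2 drops to a single bond, C7-C3 drops to a single bond, C1-C5 drops to a single bond and C3-C1 rises to a double bond. The transition state taken here is the exo one, with the reacting atoms in a ring of six.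

From these structures the forecaster judged the imine to be a poor partner, with nothing on N2 or C6 to activate it. It expected a barrier above that of an activated dienophile. The forecaster reasoned that two pi bonds would give way to two sigma bonds in a new ring, and it expected a strong release of energy.

So how high is the climb? Here energies are given in electronic energy at ωB97M-V/def2-TZVP//B3LYP-D3(BJ)/def2-SVP in the gas phase and a barrier is counted from the separated molecules, unless something else is named. In the calculation the saddle point has a barrier of 21.0 kcal/mol at ωB97M-V/def2-TZVP//B3LYP-D3(BJ)/def2-SVP in the gas phase, in electronic energy, above the separated molecules. For the climb itself, the blind forecast of 28.0 kcal/mol for the barrier in electronic energy above the separated molecules at ωB97M-V/def2-TZVP//B3LYP-D3(BJ)/def2-SVP in the gas phase proved 7.0 kcal/mol too high.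

That count starts from the separated partners. They also form a complex at the reactant end of the path, and from this minimum the climb comes out as a barrier of 22.5 kcal/mol at ωB97M-V/def2-TZVP//B3LYP-D3(BJ)/def2-SVP in the gas phase, in electronic energy, above the complex of the two partners. Counted from the complex of the two partners the barrier in electronic energy at B3LYP-D3(BJ)/def2-SVP in the gas phase is 4.2 kcal/mol higher than counted from the separated molecules. One caution: in a basis of this size each partner borrows the other's basis functions once the two are close, which lowers the complex and the transition state by a few kcal/mol against the separated molecules (basis-set superposition).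

Now keep the structures and change the method: one set of structures, the saddle point and the minima on both sides as optimised at B3LYP-D3(BJ)/def2-SVP, gives a barrier in electronic energy above the separated molecules in the gas phase of 12.9 kcal/mol at B3LYP-D3(BJ)/def2-SVP, 19.1 kcal/mol at B3LYP-D3(BJ)/def2-TZVP, 20.0 kcal/mol at M06-2X/def2-TZVP, 20.0 kcal/mol at ωB97X-D/6-311+G(d,p) and 21.0 kcal/mol at ωB97M-V/def2-TZVP. Staying within one functional, in electronic energy in the gas phase, the change from B3LYP-D3(BJ)/def2-SVP to B3LYP-D3(BJ)/def2-TZVP//B3LYP-D3(BJ)/def2-SVP raises the barrier, counted from the separated molecules, by 6.2 kcal/mol. Changing the functional as well, in electronic energy in the gas phase, the change from B3LYP-D3(BJ)/def2-SVP to M06-2X/def2-TZVP//B3LYP-D3(BJ)/def2-SVP raises the barrier, counted from the separated molecules, by 7.1 kcal/mol. Likewise, in electronic energy in the gas phase, the change from B3LYP-D3(BJ)/def2-SVP to ωB97X-D/6-311+G(d,p)//B3LYP-D3(BJ)/def2-SVP raises the barrier, counted from the separated molecules, by 7.1 kcal/mol.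

The medium comes last. The barrier, counted from the separated molecules, rises by 2.7 kcal/mol on the way from the gas phase into a conductor-like polarizable continuum model of acetonitrile, at B3LYP-D3(BJ)/def2-SVP, in electronic energy. With the second model of that solvent, the barrier, counted from the separated molecules, rises by 1.9 kcal/mol on the way from the gas phase into the SMD (solvation model based on density) continuum model of acetonitrile, at B3LYP-D3(BJ)/def2-SVP, in electronic energy. Passing to the other solvent, the barrier, counted from the separated molecules, rises by 1.5 kcal/mol on the way from the gas phase into a conductor-like polarizable continuum model of toluene, at B3LYP-D3(BJ)/def2-SVP, in electronic energy. With its second model, the barrier, counted from the separated molecules, moves by 0.8 kcal/mol on the way from the gas phase into the SMD (solvation model based on density) continuum model of toluene, at B3LYP-D3(BJ)/def2-SVP, in electronic energy: the two values count as about the same.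

Where does the step lead? The path ends in a reaction energy of -30.1 kcal/mol at ωB97M-V/def2-TZVP//B3LYP-D3(BJ)/def2-SVP in the gas phase, in electronic energy, between the minima at the two ends of the path. The calculation shows a reaction energy of -35.8 kcal/mol at ωB97M-V/def2-TZVP//B3LYP-D3(BJ)/def2-SVP in the gas phase, in electronic energy, between the separate, relaxed molecules of the two sides. The geometry's method gives a reaction energy of -29.1 kcal/mol at B3LYP-D3(BJ)/def2-SVP in the gas phase, in electronic energy, between the minima at the two ends of the path. The blind forecast of -29.0 kcal/mol for the reaction energy in electronic energy between the separate, relaxed molecules of the two sides at ωB97M-V/def2-TZVP//B3LYP-D3(BJ)/def2-SVP in the gas phase proved 6.8 kcal/mol too high.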